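`O=[S:8]1(=O)[CH2:9][CH:10]=[CH:3][CH:2]=[C:4](c2cccnc2)[CH2:5]1`

What becomes of the bonds C9-S8 and C5-S8 in `O=[S:8]1(=O)[CH2:9][CH:10]=[CH:3][CH:2]=[C:4](c2cccnc2)[CH2:5]1>>O=[S:8]=O.c1cncc([C:4](/[CH:2]=[CH:3]\[CH:10]=[CH2:9])=[CH2:5])c1`, and which bonds change in their place?

The step drawn here, read from left to right, is a cheletropic loss of sulfur dioxide from a 2,7-dihydrothiepine 1,1-dioxide to a hexa-1,3,5-triene whose middle double bond is cis along the chain.

Let us take your question from the drawing. C9-S8 breaks and C5-S8 breaks. No pair of atoms that stood apart on the left becomes bonded on the right, and what is new on the product side lies among the carbons that were already neighbours.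

The left side is one molecule, `O=[S:8]1(=O)[CH2:9][CH:10]=[CH:3][CH:2]=[C:4](c2cccnc2)[CH2:5]1`. Its ring has seven members, one sulfur and six carbons. Read in order, the ring is S8, C9, C10, C3, C2, C4, C5, and C5 closes it on S8. Sulfur S8 carries two doubly bonded oxygens. C9 and C5 are both methylene carbons with two hydrogens each. C10-C3 and C2-C4 are the ring's double bonds. C4 has no hydrogen; it bears a pyridine ring, attached through a carbon meta to the ring nitrogen.

The right side holds two molecules. One is sulfur dioxide, `O=[S:8]=O`, in which S8 is bonded to its two oxygens alone. The other is the open-chain triene `[CH2:9]=[CH:10]/[CH:3]=[CH:2]\[C:4](=[CH2:5])c1cccnc1`, with C9 and C5 as its two methylene ends. Along that chain, C9-C10 rises to a double bond, C10-C3 drops to a single bond, C3-C2 rises to a double bond, C2-C4 drops to a single bond, and C4-C5 rises to a double bond.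

Reaction energies are differences between the separate, relaxed molecules of the two sides; the comparison is of electronic energies in the gas phase; one set of geometries, optimised at B3LYP-D3(BJ)/def2-SVP, serves both levels.

At B3LYP-D3(BJ)/def2-SVP this step's reaction energy is 17.2 kcal/mol; at ωB97M-V/def2-TZVP it is 23.5 kcal/mol; the shift is +6.3 kcal/mol.

Among the 137 steps counted for this class, the same change of level shifts the reaction energy by +7.2 kcal/mol in the median, by +5.3 kcal/mol to +8.6 kcal/mol in eight of ten; this step, one of those counted, lies inside that span.

With a further step of this class in hand, the class's rule gives its reaction energy at ωB97M-V/def2-TZVP as the one at B3LYP-D3(BJ)/def2-SVP plus 7.2 kcal/mol, usually to within 1.9 kcal/mol, as far as that span reaches from the median; such a margin covers the move from one level to the other and says nothing of the error left at the second.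

For this step the rule yields 17.2 kcal/mol plus 7.2 kcal/mol, that is 24.4 kcal/mol; the calculation at ωB97M-V/def2-TZVP has 23.5 kcal/mol; the difference, 0.9 kcal/mol, is inside the margin.

How often such an estimate holds was counted on some computed cases of the class; for further cases it may hold less often.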